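`C/[C:6](=[N:7]\N)[N:5](C)[CH:9](C)N`

Student: When the carbon C9 changes from one nitrogen to the other in `C/[C:6](=[N:7]\N)[N:5](C)[CH:9](C)N>>C/[C:6]([N:7](N)[CH:9](C)N)=[N:5]\C`, what does the saddle point look like and how high is the barrier?

Tutor: Begin with what the drawing shows. In the reactant `C/[C:6](=[N:7]\N)[N:5](C)[CH:9](C)N` the carbon C6 bears a methyl group, a double bond to N7 and a single bond to N5. N7 bears an amino group. N5 bears a methyl group and the carbon C9, and C9 itself bears a hydrogen, a methyl group and an amino group. In the product `C/[C:6]([N:7](N)[CH:9](C)N)=[N:5]\C` C9 is bonded to N7, and the double bond of C6 goes to N5. Two bonds are exchanged: C9-N7 forms and C9-N5 breaks. Beside them, N5-C6 rises to a double bond and C6-N7 drops to a single bond. The four reacting atoms C9, N5, C6 and N7 make up a ring of four at the saddle point.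

What would one say from the structures alone? A forecaster who saw only the drawings expected a shift of a saturated carbon over such a three-atom unit to be electronically disfavoured. It reasoned that the amino group on C9 could donate into that carbon as its bond to N5 stretches, so that the migrating centre would take on a cation-like character. The forecaster thought that the unit of N5, C6 and N7 could serve as nucleophile and leaving group alike, so that charge separation would be tolerated. The barrier was therefore expected to be softened relative to that of a plain alkyl shift. For the geometry the forecaster reasoned that a stabilised C9 should leave both partial bonds long. It judged the amino-bearing N7 to be a good nucleophile, and it expected the new bond to be somewhat further developed than the old one is ruptured.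

Now the geometry of the saddle point. The calculation gives C9-N7 at 2.58 Å and C9-N5 at 2.44 Å at the transition state. On the forming bond: the forecast of 2.10 Å for C9-N7 came out 0.48 Å too short. On the breaking bond: the forecast of 2.25 Å for C9-N5 came out 0.19 Å too short.

How far has each bond come? A word on the measure is needed here: the bond orders are of Wiberg's kind, in the IAO basis and the charges are IAO charges, at B3LYP-D3(BJ)/def2-SVP on the data set's geometries. The calculation finds a C9-N7 bond order of 0.15 at the transition state and a C9-N5 bond order of 0.24. Counted as shares of the change: C9-N7 has made 16% of its change in bond order, and C9-N5 has made 75% of its change in bond order. On the two changing bonds: the blind forecast that C9-N7 would be further along than C9-N5 at the transition state does not hold: C9-N5 is further along than C9-N7 at the transition state. The two bonds inside the three-atom unit show an N5-C6 bond order of 1.43 at the transition state and a C6-N7 bond order of 1.49. Where does the charge sit? The calculation puts 0.14 e on C9, with -0.45 e on N5 and -0.38 e on N7. As for where the saddle point stands between the two sides, on average the two forming and breaking bonds stand at 45% of their change in bond order, and the transition state is central.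

Only now the energies, and for them a convention: the level is B3LYP-D3/TZVP in the gas phase and the energies are given in electronic energy, unless something else is named; a barrier is counted from the reactant as the data set optimised it on its own. The RGD1 data set reports no path followed from this saddle point at a DFT level; it assigned the saddle point to this reaction with a trained classifier; the energies, at B3LYP-D3/TZVP, are the set's own, and the bond orders and charges are ours, at B3LYP-D3(BJ)/def2-SVP on the set's geometries. For the climb the calculation gives a 50.4 kcal/mol barrier in electronic energy at B3LYP-D3/TZVP in the gas phase (above the reactant as the data set optimised it on its own). On the barrier: the blind forecast of 38.0 kcal/mol for the barrier in electronic energy at B3LYP-D3/TZVP in the gas phase (above the reactant as the data set optimised it on its own) came out 12.4 kcal/mol too low. Setting the two sides next to each other, the calculation gives a reaction energy in electronic energy at B3LYP-D3/TZVP in the gas phase (between the molecules of the two sides, each as the data set optimised it on its own) that comes to -1.5 kcal/mol. For the way back it gives a 52.0 kcal/mol reverse barrier in electronic energy at B3LYP-D3/TZVP in the gas phase (above the product as the data set optimised it on its own).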